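`C=C/[C:3](CCC)=[CH:4]\[CH:2]=[CH:6]/[CH3:1]`

Which groups sit on the reacting atoms? C1 is a methyl carbon bound to C6, and it carries H1. C3 lies at the other end of the chain and bears a vinyl group and a propyl group. C4 and C2 each carry one hydrogen, and so does C6. In the reactant, C4-C3 and C6-C2 are drawn double, while C2-C4 and C1-C6 are drawn single.

What does the step do to these atoms? The reaction as drawn is `C=C/[C:3](CCC)=[CH:4]\[CH:2]=[CH:6]/[CH3:1]>>C=C[C@@H:3](CCC)/[CH:4]=[CH:2]\[CH:6]=[CH2:1]`.

H1-C3 forms and H1-C1 breaks. C1-C6 rises to a double bond, and so does C2-C4. C6-C2 drops to a single bond, and so does C4-C3. On the right, C3 carries the former H1, the vinyl group, the propyl group and C4.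

The step drawn here, read from left to right, is a [1,5]-sigmatropic hydrogen shift.

How high should the climb be? The forecaster reasoned that H1 must bridge two carbons fairly far apart. It thought that the pi system would be partly disrupted. It expected the propyl and vinyl groups on C3 to help delocalize charge and lower the barrier somewhat. It reasoned as well that the conjugation of the triene would be partly sacrificed on the way up. The forecaster concluded that the barrier would be close to that of a parent pentadiene.

And where should the step end? The forecaster reasoned that the triene conjugation would be lost. It expected the double bonds of the product to be less substituted. Both effects should disfavour the product, so the step should be uphill.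

What does the calculation say about the height? What follows is electronic energy at ωB97M-V/def2-TZVP on geometries from B3LYP-D3(BJ)/def2-SVP in the gas phase, with each barrier counted from the reactant at its lowest located minimum, wherever nothing else is named. The saddle point lies at a 43.8 kcal/mol barrier in electronic energy above the reactant at its lowest located minimum at ωB97M-V/def2-TZVP//B3LYP-D3(BJ)/def2-SVP in the gas phase. For that height, the blind forecast of 34.0 kcal/mol for the barrier in electronic energy above the reactant at its lowest located minimum at ωB97M-V/def2-TZVP//B3LYP-D3(BJ)/def2-SVP in the gas phase turned out 9.8 kcal/mol too low.

How does the height vary with the method? With the saddle point and the minima on both sides kept as optimised at B3LYP-D3(BJ)/def2-SVP, the barrier in electronic energy above the reactant at its lowest located minimum in the gas phase comes to 42.3 kcal/mol at B3LYP-D3(BJ)/def2-SVP, 43.8 kcal/mol at M06-2X/6-311+G(d,p), 44.6 kcal/mol at M06-2X/def2-TZVP, 44.2 kcal/mol at ωB97X-D/def2-TZVP and 43.8 kcal/mol at ωB97M-V/def2-TZVP. Each value can also be read as a shift. From B3LYP-D3(BJ)/def2-SVP to M06-2X/6-311+G(d,p)//B3LYP-D3(BJ)/def2-SVP the barrier, counted from the reactant at its lowest located minimum, rises by 1.5 kcal/mol; both barriers are in electronic energy in the gas phase. Likewise, from B3LYP-D3(BJ)/def2-SVP to M06-2X/def2-TZVP//B3LYP-D3(BJ)/def2-SVP the barrier, counted from the reactant at its lowest located minimum, rises by 2.3 kcal/mol; both barriers are in electronic energy in the gas phase. Then, from B3LYP-D3(BJ)/def2-SVP to ωB97X-D/def2-TZVP//B3LYP-D3(BJ)/def2-SVP the barrier, counted from the reactant at its lowest located minimum, rises by 1.9 kcal/mol; both barriers are in electronic energy in the gas phase.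

Does a surrounding continuum move the barrier? Four settings answer that. The barrier, counted from the reactant at its lowest located minimum, moves by 0.4 kcal/mol on the way from the gas phase into a conductor-like polarizable continuum model of toluene, at B3LYP-D3(BJ)/def2-SVP, in electronic energy: the two values count as about the same. Next, the barrier, counted from the reactant at its lowest located minimum, moves by 0.5 kcal/mol on the way from the gas phase into the SMD (solvation model based on density) continuum model of toluene, at B3LYP-D3(BJ)/def2-SVP, in electronic energy: the two values count as about the same. Then, the barrier, counted from the reactant at its lowest located minimum, moves by 0.6 kcal/mol on the way from the gas phase into a conductor-like polarizable continuum model of acetonitrile, at B3LYP-D3(BJ)/def2-SVP, in electronic energy: the two values count as about the same. Finally, the barrier, counted from the reactant at its lowest located minimum, moves by 0.9 kcal/mol on the way from the gas phase into the SMD (solvation model based on density) continuum model of acetonitrile, at B3LYP-D3(BJ)/def2-SVP, in electronic energy: the two values count as about the same.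

Where does the step lead? The path ends with a 2.4 kcal/mol reaction energy in electronic energy between the minima at the two ends of the path at ωB97M-V/def2-TZVP//B3LYP-D3(BJ)/def2-SVP in the gas phase. The step also has a 4.6 kcal/mol reaction energy in electronic energy between the minima at the two ends of the path at B3LYP-D3(BJ)/def2-SVP in the gas phase. The calculation adds a 5.8 kcal/mol reaction energy in electronic energy between the reactant and the product, each at its lowest located minimum at ωB97M-V/def2-TZVP//B3LYP-D3(BJ)/def2-SVP in the gas phase. The blind forecast of 5.0 kcal/mol for the reaction energy in electronic energy between the reactant and the product, each at its lowest located minimum at ωB97M-V/def2-TZVP//B3LYP-D3(BJ)/def2-SVP in the gas phase turned out 0.8 kcal/mol too low, which counts as a hit.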